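Student: Can you walk me through this step, bond by bond?

Tutor: Gladly. Start with the bonds that have to be made and broken in `Fc1cc[c:2]([C:5](=[O:1])[N-:7][Br:8])cc1>>Fc1cc[c:2]([N:7]=[C:5]=[O:1])cc1.[Br-:8]`: C2-N7 forms, while C2-C5 and N7-Br8 break. Read the left side atom by atom. C2 is a carbon of the six-membered ring, the one that carries C5. C5 is double-bonded to O1 and single-bonded to N7, and N7 holds Br8 and the formal negative charge. The fluorine stays on the ring on both sides. Now read the right side. N7 stands between C2 and C5, C5 is double-bonded to O1 and to N7, and Br8 stands alone with the negative charge. So the ring has moved from a carbon to the nitrogen next to it, and C5-N7 rises to a double bond. The step drawn here, read from left to right, is a Hofmann rearrangement of an N-haloamide anion to an isocyanate and a halide ion.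

We need two conventions for the walk along the path. Unless something else is named, an energy here is an electronic energy at B3LYP-D3(BJ)/ma-def2-SVP (with p functions on hydrogen) in a conductor-like polarizable continuum model of water, and a barrier is counted from the minimum at the reactant end of the path; the geometries were optimised in that medium too. The bond orders are of Wiberg's kind, in the IAO basis. As for the overall form, the path runs in one stage. The path has one saddle point, and the bonds around C2 and N7 can be placed against it. Where does the transition state lie? The transition state lies at 42% of the stretch of the path in which the bonds change. How far have the bonds got by then? The three forming and breaking bonds have made 43% of their change in bond order at the transition state, on average: by that measure (under 40% early, over 60% late) it is central; where it lies on the way, in per cent of the stretch, is another measure. How high does that transition state stand above the reactant? The climb comes out as a barrier in electronic energy above the minimum at the reactant end of the path at B3LYP-D3(BJ)/ma-def2-SVP (with p functions on hydrogen) in a conductor-like polarizable continuum model of water that comes to 15.4 kcal/mol. Beside it stands a barrier in electronic energy above the minimum at the reactant end of the path at ωB97M-V/def2-TZVP//B3LYP-D3(BJ)/ma-def2-SVP (with p functions on hydrogen) in a conductor-like polarizable continuum model of water that comes to 19.6 kcal/mol.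

Do the bonds change together or one after the other? Along the path N7-Br8 changes before C2-N7, and along the path C2-C5 lags behind N7-Br8. Each bond has its own mark on the stretch: N7-Br8 is half changed at 36% of the stretch of the path in which the bonds change, C2-N7 is half changed at 51% of that stretch and C2-C5 is half changed at 54% of that stretch.

What do the distances around N7 look like next? At 50% of the stretch of the path in which the bonds change the electronic energy at B3LYP-D3(BJ)/ma-def2-SVP (with p functions on hydrogen) in a conductor-like polarizable continuum model of water is 13.2 kcal/mol above the minimum at the reactant end of the path, with C2-N7 at 1.80 Å (bond order 0.51), C2-C5 at 1.66 Å (0.55), N7-Br8 at 2.67 Å (0.15). Now look at C2 again, the atom that carries the ring, and at its bonds to N7 and C5: at 97% of that stretch the energy is -24.3 kcal/mol, with C2-N7 at 1.43 Å (bond order 0.95), C2-C5 at 2.15 Å (0.05), N7-Br8 at 3.08 Å (0.01). Note that the point at 97% of that stretch is not the path's end: its energy stands 18.9 kcal/mol above the minimum at the product end of the path. The calculation gives a reaction energy in electronic energy between the minima at the two ends of the path at B3LYP-D3(BJ)/ma-def2-SVP (with p functions on hydrogen) in a conductor-like polarizable continuum model of water that comes to -43.2 kcal/mol.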